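`C[N+:1](=[CH2:8])[C-:3](C(F)(F)F)[C:9](C1CCCC1)=[O:4]`

Look at the groups on the reacting atoms as you read this drawing: a methyl group on N1, a trifluoromethyl group on C3, a cyclopentyl group on C9 and two hydrogens on C8: `C[N+:1](=[CH2:8])[C-:3](C(F)(F)F)[C:9](C1CCCC1)=[O:4]>>C[N:1]1[CH2:8][O:4][C:9](C2CCCC2)=[C:3]1C(F)(F)F`. As drawn, from left to right, this step is a ring closure of an acyl azomethine ylide to a 4-oxazoline.

What do you have on the left? One molecule, `[CH2:8]=[N+:1](C)[C-:3]([C:9](=[O:4])C1CCCC1)C(F)(F)F`, and it pays to read it atom by atom. N1 carries a formal positive charge and is double-bonded to the methylene carbon C8. C3, joined to N1 by a single bond, carries a formal negative charge. C9 is a carbonyl carbon, bonded to C3 and double-bonded to O4.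

And on the right? Again one molecule, `CN1COC(C2CCCC2)=C1C(F)(F)F`, with no formal charge on any atom. Besides the cyclopentyl ring, it holds a five-membered ring of three carbons, one nitrogen and one oxygen.

Which bond is new? C8-O4: the methylene carbon and the carbonyl oxygen, unbonded on the left, are joined on the right. Which bonds are gone? None of the connections drawn on the left is cut. What becomes of the double bonds? N1-C8 drops to a single bond. C9-O4 drops to a single bond. C3-C9 rises to a double bond inside the new ring. You now find the trifluoromethyl group and the cyclopentyl group on the two ends of that double bond.

Electronic energies in the gas phase are used throughout; a reaction energy is the difference between the reactant and the product, each at its lowest located minimum; one set of geometries, optimised at B3LYP-D3(BJ)/def2-SVP, serves both levels. For this step the calculation gives a reaction energy of -11.6 kcal/mol at B3LYP/def2-SVP and of -10.6 kcal/mol at B3LYP-D3(BJ)/def2-SVP: the reaction energy shifts by +1.0 kcal/mol. Among the 55 steps counted for this class, the shift has its median at +1.0 kcal/mol; +0.4 kcal/mol to +1.7 kcal/mol holds eight of ten; this step, one of those counted, lies inside that span. On a further step of the class, add 1.0 kcal/mol to the value at B3LYP/def2-SVP, and the result estimates that step's reaction energy at B3LYP-D3(BJ)/def2-SVP; 0.7 kcal/mol is the margin, as far as that span reaches from the median; the margin tells how well the one level can stand in for the other in this class, not how accurate either is; the margin, 0.7 kcal/mol, is more than half of the median's 1.0 kcal/mol: the rule tells which way the reaction energy shifts rather than by how much. Worked on this step, -11.6 kcal/mol plus 1.0 kcal/mol makes -10.6 kcal/mol: the value at B3LYP-D3(BJ)/def2-SVP, to the tenth; if the 1.0 kcal/mol is left out, the gap comes to 1.0 kcal/mol. This step's reaction energy is better taken from ωB97M-V/def2-TZVP, which on the same geometries gives -17.7 kcal/mol.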